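The bonds to be made and broken stand in `CO[C:2]1=[C:3](O[Si](C)(C)C)[CH2:5][N:4]=[N:8][CH2:6]1>>CO[C:2]([C:3](O[Si](C)(C)C)=[CH2:5])=[CH2:6].[N:4]#[N:8]`: C5-N4 and C6-N8 break, and every bond made is a further bond between atoms already joined. The step drawn here, read from left to right, is a retro-Diels-Alder loss of dinitrogen from a 3,6-dihydropyridazine to a diene. The reactant is a six-membered ring running C2, C3, C5, N4, N8, C6, with double bonds drawn at C3-C2 and N8-N4. C5 and C6 are methylene carbons, C5 bonded to C3 and N4, C6 bonded to C2 and N8. A methoxy group sits on C2 and a trimethylsilyloxy group on C3, each attached through its oxygen. N8-N4 rises to a triple bond, and these two nitrogen atoms leave as dinitrogen. C5-C3 rises to a double bond, C2-C6 rises to a double bond, and C3-C2 drops to a single bond. The open-chain product is a diene whose ends are the methylene carbons C5 and C6 and whose inner carbons are C3 and C2. All barriers rest on electronic energies from B3LYP-D3(BJ)/def2-SVP; every structure stays as optimised in the gas phase; a solvent model changes the energy alone; as its zero a barrier has the reactant at its lowest located minimum. This step has a barrier of 10.3 kcal/mol in the gas phase and one of 10.9 kcal/mol in a conductor-like polarizable continuum model of toluene: a change of +0.6 kcal/mol. In the class as counted, 345 steps, the shift of the barrier has +1.0 kcal/mol as its median and +0.5 kcal/mol to +1.2 kcal/mol as the span of eight in ten; this step is one of the counted; it lies within that span. When a further step of the class is taken up, the estimate of the barrier in the conductor-like model of toluene is the value in the gas phase plus 1.0 kcal/mol, in most cases within 0.5 kcal/mol (so far does the span reach from its median); the margin tells how well the one medium's barrier can stand in for the other's, nothing on the continuum model's accuracy. Worked through for this step, 10.3 kcal/mol plus 1.0 kcal/mol equals 11.3 kcal/mol; the barrier computed in the conductor-like model of toluene is 10.9 kcal/mol; the gap, 0.4 kcal/mol, lies inside the margin; the barrier in the gas phase, left as it is, lies 0.6 kcal/mol from the value computed in the conductor-like model of toluene.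

How often such an estimate holds was counted on some computed cases of the class; for further cases it may hold less often.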